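An isopropyl group and a bromine atom are the substituents on the two ketene end carbons in the reaction as drawn, `CC(C)[CH:7]=[C:5]=O.O=[C:6]=[CH:8]Br>>CC(C)[C@H:7]1[C:5](=O)[C@H:8](Br)[C:6]1=O`. The step drawn here, read from left to right, is a [2+2] cycloaddition of two ketenes to a cyclobutane-1,3-dione. In the molecule that bears the isopropyl group, C5 is the central ketene carbon, doubly bonded to oxygen on one side and to C7 on the other. C7 carries one hydrogen and the isopropyl group, whose branching carbon, with its two methyl groups, stands directly on this reacting atom. In the molecule that bears the bromine atom, C6 is the central ketene carbon, doubly bonded to oxygen and to C8. C8 carries one hydrogen and the bromine atom, which stands directly on the reacting carbon. C5 and C6 carry no substituent beyond their oxygen atoms. All four reacting atoms are carbon, and each molecule offers one central carbon and one end carbon. Two bonds form between the two molecules. C7-C6 forms between the isopropyl-bearing end carbon and the central carbon of the bromine-bearing molecule. C5-C8 forms between the central carbon of the isopropyl-bearing molecule and the bromine-bearing end carbon. C7-C5 drops to a single bond. C8-C6 drops to a single bond. The two carbon-oxygen double bonds stay as drawn in the ketenes. What is new in the product is a four-membered all-carbon ring, in which the ring carbonyl carbons C5 and C6 are separated by C7 on one path and by C8 on the other, and C7 and C8, each drawn with a defined configuration, keep their hydrogen and their substituent. Both barriers count from the separated molecules, at B3LYP-D3(BJ)/def2-SVP in the gas phase, with geometries and harmonic frequencies of that level; in this class two molecules meet at the saddle point. Vibrations keep half a quantum each even at absolute zero: the zero-point energy; its change on the way to the saddle point goes into the barrier. 7.1 kcal/mol in electronic energy, 8.6 kcal/mol with zero-point energy: a correction of +1.5 kcal/mol. 99 reactions counted for the class: a median correction of +1.2 kcal/mol, four in five between +0.7 kcal/mol and +1.7 kcal/mol. Adding 1.2 kcal/mol to the electronic barrier of each of these reactions gave the one with zero-point energy to within 0.5 kcal/mol in at least four cases in five: the margin to keep. This reaction's own sum, 8.3 kcal/mol, misses the computed 8.6 kcal/mol by 0.3 kcal/mol: inside the margin.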